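`CC(C)[C:2]#[N+:7][CH-:8][C:5]1=[C:9]([CH3:6])CCC1>>CC(C)/[CH:2]=[N:7]/[CH:8]=[C:5]1/CCC[C:9]1=[CH2:6]`

`CCC[C:2]#[N+:7][CH-:8][C:5]1=[C:9]([CH3:6])CCC1>>CCC/[CH:2]=[N:7]/[CH:8]=[C:5]1/CCC[C:9]1=[CH2:6]`

As drawn, from left to right, either reaction is a [1,6] shift of hydrogen from a methyl group, cis to the dipole on the far carbon of the vinyl group, to the nitrile carbon of a C-vinyl nitrile ylide, giving a 2-azatriene.

The single change between the two structures lies in the group on C2: the isopropyl member carries an isopropyl group there, the propyl member a propyl group. All other atoms are drawn alike in the two reactants. C2 is the nitrile carbon, triply bonded to N7, which bears the formal positive charge. N7 is joined to C8, a carbon with one hydrogen and the formal negative charge. C8 is attached to C5, and a ring double bond links C5 to C9. Both of these atoms belong to a five-membered ring of carbon atoms, and C9 also bears the methyl carbon C6, which holds H6. In both reactions, H6-C2 forms and H6-C6 breaks. C6-C9 rises to a double bond, C5-C8 rises to a double bond, and C9-C5 drops to a single bond. The varied group sits directly on C2, an atom that gains a bond. Each product is neutral and keeps the five-membered ring, which now bears two double bonds outside the ring. Its chain ends at C2, doubly bonded to N7 and carrying H6 and the varied group.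

A gap is called only where it is larger than 1.0 kcal/mol; for either member a barrier is the height above the reactant at its lowest located minimum; one set of geometries, from B3LYP-D3(BJ)/def2-SVP, serves both levels; all barriers here are electronic energies in the gas phase. The isopropyl member comes to a barrier of 15.5 kcal/mol at B3LYP-D3(BJ)/def2-SVP, the propyl member to one of 14.1 kcal/mol; the gap is 1.4 kcal/mol, and the lower barrier is the propyl member's. At B3LYP-D3(BJ)/def2-TZVP, the isopropyl member has a barrier of 17.0 kcal/mol and the propyl member one of 15.8 kcal/mol: the two lie 1.2 kcal/mol apart, and the propyl member has the lower barrier. With the change of level the isopropyl member's barrier moves by +1.5 kcal/mol and the propyl member's by +1.7 kcal/mol; taken as the propyl member's barrier less the isopropyl member's, the gap is -1.4 kcal/mol at B3LYP-D3(BJ)/def2-SVP and -1.2 kcal/mol at B3LYP-D3(BJ)/def2-TZVP, a move of 0.2 kcal/mol. Among 123 counted pairs that 113 reactions of the class form, 1.3 kcal/mol is the median size of a barrier's move and 0.3 kcal/mol that of a gap's; eight of ten gaps move by 0.6 kcal/mol or less; of the 40 pairs with a called gap at B3LYP-D3(BJ)/def2-SVP the order is the same at B3LYP-D3(BJ)/def2-TZVP for 31, the other way round for none and too close to call for 9; the class's count takes in this pair too. Should a further pair of this class come up, the gap at B3LYP-D3(BJ)/def2-TZVP is usually found within 0.6 kcal/mol of the gap at B3LYP-D3(BJ)/def2-SVP; a barrier by itself moves by 1.3 kcal/mol in the median, at least twice as far as a gap (0.3 kcal/mol); the 0.6 kcal/mol comes from the spread of the gaps' moves and says nothing of the error of either level. Worked on this pair: a move of 0.2 kcal/mol, within the allowance of 0.6 kcal/mol; the pair's order holds: the propyl member has the lower barrier at B3LYP-D3(BJ)/def2-SVP and at B3LYP-D3(BJ)/def2-TZVP.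

How often such an estimate holds was counted on some computed cases of the class; for further cases it may hold less often.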